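The forecaster could see the structures, the bonds that change, the level and the medium, and could see no number from any calculation. The reaction as drawn is `COC(=O)C[N+:5](=[CH2:4])[O-:2].FC(F)(F)C(F)(F)[CH:9]=[CH2:8]>>COC(=O)C[N:5]1[CH2:4][CH2:8][C@@H:9](C(F)(F)C(F)(F)F)[O:2]1`.

As drawn, from left to right, this step is a 1,3-dipolar cycloaddition of a nitrone to an alkene.

Partner A is `[CH2:4]=[N+:5]([O-:2])CC(=O)OC`, which bears O2, C4 and N5, and partner B is `[CH2:8]=[CH:9]C(F)(F)C(F)(F)F`, which bears C8 and C9. The drawing settles the connections. C4 is the methylene end of the nitrone, N5 carries the side chain with the ester group, C8 is the terminal carbon of the alkene, and the pentafluoroethyl group stands on C9. C4-C8 and O2-C9 form, and a ring of five atoms closes from O2, N5, C4, C8 and C9. C4-N5 drops to a single bond, and so does C8-C9.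

How long should the two forming bonds be at the saddle point? The forecaster reasoned that the pentafluoroethyl group would polarise the alkene. It thought that this would make C8 the more electrophilic carbon. It expected C4-C8 to be the shorter of the two forming bonds. O2-C9 was expected to stay longer, since C9 carries the fluorinated group.

Where should the saddle point lie along the path? The forecaster argued that the forming bonds would still be long next to final single bonds. It concluded that the transition state should be early.

How high should the barrier be? The forecaster assumed that the complex would already have paid the entropy cost for the most part. It reasoned that closing the ring would cost energy. It also thought that the group on nitrogen would push the barrier up.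

Now the calculation. The path runs in one stage.

Take the new carbon-carbon contact at the saddle point. The optimised structure has a C4-C8 distance of 2.14 Å at the transition state, beside a C4-C8 distance of 1.53 Å at the product end of the path.

The blind forecast of 2.18 Å for C4-C8 at the transition state is 0.04 Å longer than the calculated value and counts as a hit.

The oxygen-carbon contact comes next. In the same structure stands an O2-C9 distance of 2.16 Å, beside an O2-C9 distance of 1.42 Å at the product end of the path.

For the oxygen end of the ring, the blind forecast of 2.42 Å for O2-C9 at the transition state is 0.26 Å longer than the calculated value.

How far have the bonds moved at this point? Bond orders are Wiberg bond orders in the IAO basis and charges are IAO charges, at B3LYP-D3(BJ)/def2-SVP. The new bonds show a C4-C8 bond order of 0.42 at the transition state and an O2-C9 bond order of 0.31. Within the two partners, the computed structure has a C4-N5 bond order of 1.36, a C8-C9 bond order of 1.52 and an N5-O2 bond order of 1.24. Partner A has given up 0.06 e of charge at the transition state, and partner B has taken up 0.06 e of charge at the transition state. C4-C8 has covered 41% of the way to its product bond order at the transition state, and O2-C9 has covered 31% of the way to its product bond order. On average the two forming bonds stand at 36% of their change in bond order.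

As for the place of the saddle point on the path, the blind forecast that the transition state would be early holds: the saddle point is early.

What remains is the energy. Unless something else is named, an energy here is a free energy (low modes after Grimme, 1 atm) at ωB97M-V/def2-TZVP on geometries from B3LYP-D3(BJ)/def2-SVP in the gas phase and a barrier is counted from the complex of the two partners. Closing the ring brings a reaction energy that comes to -26.2 kcal/mol in free energy (low modes after Grimme, 1 atm) between the minima at the two ends of the path at ωB97M-V/def2-TZVP//B3LYP-D3(BJ)/def2-SVP in the gas phase.

For the step itself, the calculation gives a barrier that comes to 17.7 kcal/mol in free energy (low modes after Grimme, 1 atm) above the complex of the two partners at ωB97M-V/def2-TZVP//B3LYP-D3(BJ)/def2-SVP in the gas phase.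

The blind forecast of 18.5 kcal/mol for the barrier in free energy (low modes after Grimme, 1 atm) above the complex of the two partners at ωB97M-V/def2-TZVP//B3LYP-D3(BJ)/def2-SVP in the gas phase lies 0.8 kcal/mol over the calculated value and counts as a hit.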